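The bonds to be made and broken can be read from `N(c1c(F)cc(cc1)-n1ccccc1=O)C(=O)C[N:7]1C[C@@H](C[C@H]1COC)NC(c1ccc(Cl)s1)=O.[CH2:3](C=C)[Br:5]>>C=C[CH2:3][N@@+:7]1(CC(=O)Nc2ccc(-n3ccccc3=O)cc2F)C[C@H](NC(=O)c2ccc(Cl)s2)C[C@H]1COC.[Br-:5]`: N7-C3 forms and C3-Br5 breaks. As drawn, the step is a substitution of halide by a tertiary amine. The substrate holds a five-membered ring with one nitrogen in it. That ring nitrogen is N7, and as drawn it carries three carbon substituents, one of them the methylene next to the amide carbonyl. In the product N7 carries four carbon substituents and a formal positive charge, C3 is the methylene of the allyl group, and bromine stands alone as bromide. All of this comes from the drawing, and it leaves open what the step costs. How high is the barrier of this one saddle point? Which kind of energy is meant, and from which zero is the count made?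

Throughout, gas-phase electronic energy is meant, counted from the separate molecules, if nothing else is said. OrbMol v2 (a neural network potential) gave coordinates and energies. The saddle point of this step carries a barrier of 14.6 kcal/mol, in electronic energy, above the separate molecules. The path was traced from a single initial conformer.

Bare electronic energy is one kind of energy among several. In the treatment of low modes after Grimme, each vibration's entropy lies between that of a harmonic oscillator and that of a free rotor, and the softer the vibration, the closer to the rotor, while zero-point energy and enthalpy stay harmonic. Free energy (Grimme's treatment of low modes, 1 atm and 298 K) instead of electronic energy raises the barrier counted from the separate molecules by 16.5 kcal/mol. The step then carries a barrier of 31.1 kcal/mol, in free energy, above the isolated molecules.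

The zero of the count is a separate question. The electronic barrier is 9.4 kcal/mol higher from the two partners' complex than from the separate molecules. The same saddle point, counted in that manner, carries a barrier of 24.0 kcal/mol, in electronic energy, above the two partners' complex. The fourth number for this one saddle point is a barrier of 26.7 kcal/mol, in free energy, above the complex of the two partners. The potential approximates ωB97M-V in def2-TZVPD.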